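How high is the barrier of the step `CS(=O)(=O)[N:7]=[N+:4]=[N-:1].CC(C)[C:5]#[C:9]C>>CC(C)[c:5]1[n:1][n:4][n:7](S(C)(=O)=O)[c:9]1C`, and what number does it take in each kind of energy?

In the azide `CS(=O)(=O)[N:7]=[N+:4]=[N-:1]`, N7 carries the sulfonyl group with its methyl, N4 is the central nitrogen and N1 is the terminal nitrogen. In the alkyne `C[C:9]#[C:5]C(C)C`, C5 carries an isopropyl group and C9 carries a methyl group. Two bonds form, N7-C9 and N1-C5. The product `Cc1c(C(C)C)nnn1S(C)(=O)=O` contains a five-membered ring. The step drawn here, read from left to right, is a 1,3-dipolar cycloaddition of an azide to an alkyne.

From these structures, one would expect two opposing effects on the barrier. The forecaster reasoned that the sulfonyl group should make the azide a better partner for this alkyne than an alkyl azide would be. It expected this activation to bring the barrier down somewhat from that of a plain alkyl azide and a plain alkyne. The forecaster reasoned that both ends of the internal alkyne would have to bend and rehybridize. It thought that this distortion would be the main origin of the barrier. The forecaster judged that the isopropyl carbon C5 bonding to the small terminal N1 would keep the cost of the substituents moderate. For the overall energy change, the forecaster reasoned that two sigma bonds gained for two pi bonds should make the step strongly exothermic. It also expected the stabilization of the new ring to add to that release. The substituents on the ring should temper the release slightly.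

The setting, unless another is named: electronic energy, ωB97M-V/def2-TZVP//B3LYP-D3(BJ)/def2-SVP, the gas phase, with a barrier measured from the separated molecules.

On this footing, the calculation finds a barrier of 18.7 kcal/mol above the separated molecules, in electronic energy at ωB97M-V/def2-TZVP//B3LYP-D3(BJ)/def2-SVP in the gas phase. The blind forecast of 20.0 kcal/mol for the barrier in electronic energy above the separated molecules at ωB97M-V/def2-TZVP//B3LYP-D3(BJ)/def2-SVP in the gas phase turned out 1.3 kcal/mol too high, which counts as a hit.

The next kind of energy brings a barrier of 19.6 kcal/mol above the separated molecules, in electronic energy with zero-point energy at ωB97M-V/def2-TZVP//B3LYP-D3(BJ)/def2-SVP in the gas phase. Enthalpy then gives a barrier of 19.1 kcal/mol above the separated molecules, in enthalpy at ωB97M-V/def2-TZVP//B3LYP-D3(BJ)/def2-SVP in the gas phase. Free energy comes next, with a barrier of 33.0 kcal/mol above the separated molecules, in free energy (harmonic, 1 atm) at ωB97M-V/def2-TZVP//B3LYP-D3(BJ)/def2-SVP in the gas phase. Going from electronic energy to free energy (harmonic, 1 atm) at B3LYP-D3(BJ)/def2-SVP in the gas phase raises the barrier, counted from the separated molecules, by 14.3 kcal/mol. The treatment of the low modes gives a barrier of 33.5 kcal/mol above the separated molecules, in free energy (low modes after Grimme, 1 atm) at ωB97M-V/def2-TZVP//B3LYP-D3(BJ)/def2-SVP in the gas phase.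

The standard state of a dissolved species is a fixed reference concentration at which its free energy is counted. On such a reference, the harmonic treatment gives a barrier of 31.1 kcal/mol above the separated molecules, in free energy (harmonic, 1 M) at ωB97M-V/def2-TZVP//B3LYP-D3(BJ)/def2-SVP in the gas phase. The low-mode treatment on the same reference gives a barrier of 31.6 kcal/mol above the separated molecules, in free energy (low modes after Grimme, 1 M) at ωB97M-V/def2-TZVP//B3LYP-D3(BJ)/def2-SVP in the gas phase.

Now the destination of the step. The path ends with a reaction energy that comes to -58.4 kcal/mol between the minima at the two ends of the path, in electronic energy at ωB97M-V/def2-TZVP//B3LYP-D3(BJ)/def2-SVP in the gas phase. The geometry method gives a reaction energy that comes to -56.4 kcal/mol between the minima at the two ends of the path, in electronic energy at B3LYP-D3(BJ)/def2-SVP in the gas phase. The separate molecules give a reaction energy that comes to -65.6 kcal/mol between the separate, relaxed molecules of the two sides, in electronic energy at ωB97M-V/def2-TZVP//B3LYP-D3(BJ)/def2-SVP in the gas phase. The blind forecast of -58.0 kcal/mol for the reaction energy in electronic energy between the separate, relaxed molecules of the two sides at ωB97M-V/def2-TZVP//B3LYP-D3(BJ)/def2-SVP in the gas phase turned out 7.6 kcal/mol too high.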